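Both paths start from the same two molecules, `FC(F)[C:5]#[N+:4][S-:2]` and `C/[CH:7]=[N:1]/c1ccc(F)cc1`, and both end in a five-membered ring built from one sulfur, two nitrogens and two carbons. I read the sulfur molecule as a three-atom chain, with C5 at one end, N4 in the middle and S2 at the other end. The difluoromethyl group stands on C5, the drawing has a triple bond between C5 and N4, and the formal charges are plus on N4 and minus on S2. The other molecule brings a carbon-nitrogen double bond: C7 carries a methyl group and a hydrogen, and N1 carries the fluorophenyl ring. Each end of the chain has to bond to one end of that double bond. In both products N1-C7 drops to a single bond, and C5-N4 is drawn as a double bond.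

For anyone planning this reaction, the open matter is which way round the two molecules meet. On the carbon to dipole sulfur path, drawn as `FC(F)[C:5]#[N+:4][S-:2].C/[CH:7]=[N:1]/c1ccc(F)cc1>>C[C@H:7]1[S:2][N:4]=[C:5](C(F)F)[N:1]1c1ccc(F)cc1`, C5-N1 and S2-C7 form. The name starts from C7, the carbon of the double bond, and says which end of the chain it meets. On the carbon to dipole carbon path, drawn as `FC(F)[C:5]#[N+:4][S-:2].C/[CH:7]=[N:1]/c1ccc(F)cc1>>C[C@@H:7]1[C:5](C(F)F)=[N:4][S:2][N:1]1c1ccc(F)cc1`, C5-C7 and S2-N1 form. The carbon to dipole carbon path: this way round is one of two ways in which these two partners could add; calculation alone does not settle which way such partners take in an experiment. The two rings hold the same kinds of atom in a different sequence: the sulfur stands next to C7 in one product and next to N1 in the other.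

Before any energy, I want to know a few things. How far has each new bond come at its transition state? How high is each barrier? What reaction energy does each ring come to?

Start with the carbon to dipole sulfur path. The computed saddle point has lengths of 1.98 Å for C5-N1 and 2.98 Å for S2-C7 at the transition state of the carbon to dipole sulfur path. How far have these two bonds come? The bond orders are of Wiberg's kind, in the IAO basis, at B3LYP-D3(BJ)/def2-SVP. In these terms, C5-N1 has made 30% of its change in bond order at the transition state of the carbon to dipole sulfur path, and S2-C7 has made 17% of its change in bond order.

Now the same look at the carbon to dipole carbon path, where a different pair of bonds is at work. Its optimised structure has lengths of 2.07 Å for C5-C7 and 2.81 Å for S2-N1 at the transition state of the carbon to dipole carbon path. Here, C5-C7 has made 38% of its change in bond order, and S2-N1 has made 21% of its change in bond order.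

Next come the heights of the two saddle points. Read every energy as electronic energy at ωB97M-V/def2-TZVP on geometries from B3LYP-D3(BJ)/def2-SVP in the gas phase unless the sentence names something else, and every barrier as measured from the separated molecules. Going from the carbon to dipole carbon path to the carbon to dipole sulfur path lowers the barrier in electronic energy above the separated molecules at ωB97M-V/def2-TZVP//B3LYP-D3(BJ)/def2-SVP in the gas phase by 12.7 kcal/mol, from 11.6 kcal/mol to -1.1 kcal/mol. The carbon to dipole sulfur path is favoured over the carbon to dipole carbon path, of the paths computed.

What sets the two saddle points apart in shape? Take the pair of new bonds on the carbon to dipole carbon path, C5-C7 and S2-N1. Which of them has come further? At the transition state of the carbon to dipole carbon path, C5-C7 is further along than S2-N1. On where each saddle point stands between the starting molecules and the ring, the transition state is early in both paths.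

Now the two rings themselves. Setting one product beside the other, the reaction energy in electronic energy between the separate, relaxed molecules of the two sides at ωB97M-V/def2-TZVP//B3LYP-D3(BJ)/def2-SVP in the gas phase on the carbon to dipole carbon path, -43.8 kcal/mol, is higher than that on the carbon to dipole sulfur path, -53.6 kcal/mol.

To see how far the gap hangs on the method, place one more comparison beside it: the barrier in electronic energy above the separated molecules at B3LYP-D3(BJ)/def2-SVP in the gas phase on the carbon to dipole carbon path, 3.1 kcal/mol, is higher than that on the carbon to dipole sulfur path, -5.0 kcal/mol.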